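Student: When someone quotes "the barrier" for this step, which number do they mean?

Tutor: Let us begin with the step as drawn: `CC(C)(c1ccccc1F)[C:9]#[CH:6].Cl[B:1](Cl)[Cl:7]>>CC(C)(c1ccccc1F)/[C:9](=[CH:6]/[B:1](Cl)Cl)[Cl:7]`. C6 is the terminal alkyne carbon and carries a hydrogen. C9 is its neighbour, and it carries a quaternary carbon bearing two methyl groups and a fluorophenyl ring. B1 holds three chlorines, and Cl7 is one of them. C6-B1 forms and C9-Cl7 forms, while B1-Cl7 breaks.

As drawn, from left to right, this step is a haloboration of an alkyne, boron and the halogen adding to one side over four centres.

What would one expect from the structures alone? The forecaster reasoned that the strong Lewis acidity of boron would make this four-centre addition easy. It expected the four-atom arrangement and the tertiary group to keep the barrier from being negligible. For the overall energy, the forecaster reasoned that a carbon-boron bond and a carbon-chlorine bond would replace a boron-chlorine bond and a carbon-carbon pi bond. It expected the empty boron orbital to add stabilisation through conjugation with the new double bond, and it judged the step clearly downhill.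

Now we need a convention. What follows is electronic energy at ωB97M-V/def2-TZVP on geometries from B3LYP-D3(BJ)/def2-SVP in the gas phase wherever nothing else is named, with each barrier counted from the separated molecules.

On that footing the calculation finds a 10.7 kcal/mol barrier in electronic energy above the separated molecules at ωB97M-V/def2-TZVP//B3LYP-D3(BJ)/def2-SVP in the gas phase. The blind forecast of 13.0 kcal/mol for the barrier in electronic energy above the separated molecules at ωB97M-V/def2-TZVP//B3LYP-D3(BJ)/def2-SVP in the gas phase came out 2.3 kcal/mol too high.

That is one number of several for the same saddle point. Zero-point energy is the vibrational energy that a molecule keeps even in its lowest state. With that term included, the step has an 11.2 kcal/mol barrier in electronic energy with zero-point energy above the separated molecules at ωB97M-V/def2-TZVP//B3LYP-D3(BJ)/def2-SVP in the gas phase. For enthalpy the step shows a 10.9 kcal/mol barrier in enthalpy above the separated molecules at ωB97M-V/def2-TZVP//B3LYP-D3(BJ)/def2-SVP in the gas phase.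

Free energy is the next kind, and here the step has a 23.0 kcal/mol barrier in free energy (harmonic, 1 atm) above the separated molecules at ωB97M-V/def2-TZVP//B3LYP-D3(BJ)/def2-SVP in the gas phase. The treatment of the low modes gives a 24.3 kcal/mol barrier in free energy (low modes after Grimme, 1 atm) above the separated molecules at ωB97M-V/def2-TZVP//B3LYP-D3(BJ)/def2-SVP in the gas phase. The standard state is the remaining choice. With the harmonic treatment the step then has a 21.1 kcal/mol barrier in free energy (harmonic, 1 M) above the separated molecules at ωB97M-V/def2-TZVP//B3LYP-D3(BJ)/def2-SVP in the gas phase. With the Grimme treatment it has a 22.4 kcal/mol barrier in free energy (low modes after Grimme, 1 M) above the separated molecules at ωB97M-V/def2-TZVP//B3LYP-D3(BJ)/def2-SVP in the gas phase.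

Every barrier so far counts from the separated molecules. The other starting point is the complex of the two partners. Counted from there, the calculation has a 15.4 kcal/mol barrier in electronic energy above the complex of the two partners at ωB97M-V/def2-TZVP//B3LYP-D3(BJ)/def2-SVP in the gas phase. The same zero in free energy yields a 17.2 kcal/mol barrier in free energy (harmonic, 1 atm) above the complex of the two partners at ωB97M-V/def2-TZVP//B3LYP-D3(BJ)/def2-SVP in the gas phase.

Now to where the step leads. The step has a -14.7 kcal/mol reaction energy in electronic energy between the minima at the two ends of the path at ωB97M-V/def2-TZVP//B3LYP-D3(BJ)/def2-SVP in the gas phase. The path has a -16.3 kcal/mol reaction energy in electronic energy between the minima at the two ends of the path at B3LYP-D3(BJ)/def2-SVP in the gas phase. The two sides have a -19.4 kcal/mol reaction energy in electronic energy between the separate, relaxed molecules of the two sides at ωB97M-V/def2-TZVP//B3LYP-D3(BJ)/def2-SVP in the gas phase. The blind forecast of -28.0 kcal/mol for the reaction energy in electronic energy between the separate, relaxed molecules of the two sides at ωB97M-V/def2-TZVP//B3LYP-D3(BJ)/def2-SVP in the gas phase came out 8.6 kcal/mol too low.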